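I begin with what the forecaster had. It could see the structures and the bonds that change. It could see no number of the calculation, no energy and no length. I look at the same drawing: `CC[B:8](CC)[C@H:6]1[CH:3]=[CH:1][CH:7]=[C:4]1C(F)F>>CC[B:8](CC)[C@@H:3]1[CH:6]=[C:4](C(F)F)[CH:7]=[CH:1]1`.

Let me read it for myself. The ring has five atoms: C6, C3, C1, C7 and C4. On the left, C6 carries the diethylboryl group and a hydrogen. C4 carries the difluoromethyl group and stands next to C6. C3-C1 and C7-C4 are drawn double. On the right, boron sits on C3, the other ring neighbour of C6. So B8-C6 breaks and B8-C3 forms. C6-C4 rises to a double bond, and so does C1-C7. C3-C1 drops to a single bond, and so does C7-C4. The difluoromethyl group stays on C4.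

The step drawn here, read from left to right, is a [1,5]-sigmatropic shift of a boryl group around a cyclopentadiene ring.

Now the forecast. The forecaster reasoned that boron would use its empty p orbital to slide across the C3-C6 edge. It pictured a bridge at the saddle point, with both partial bonds present at once. The forecaster expected both boron-carbon bonds to be stretched beyond a normal single bond. It expected the bond to C6 to be a touch shorter than the bond to C3. It judged the transition state central, since both partial bonds should have comparable lengths. The forecaster thought the bridge would suit the small ring and boron would be electrophilic, so the shift should be easy. The forecaster reasoned that the ethyl groups would make boron a little less Lewis acidic, and that the barrier would be raised a bit by that. From these points the forecaster inferred a value for the barrier.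

I go to the saddle point. The calculation has a single imaginary frequency of 280i cm-1 there. Of the stretching of the two forming and breaking bonds in the imaginary mode, B8-C3 makes up 50%.

I take the breaking bond. The path starts with B8-C6 measuring 1.62 Å at the reactant end of the path. The saddle point has B8-C6 measuring 1.80 Å at the transition state. The forecast of 1.90 Å for B8-C6 turned out 0.10 Å too long, which counts as a hit.

Now the forming bond. The optimised structure has B8-C3 measuring 1.81 Å. The forecast of 1.98 Å for B8-C3 turned out 0.17 Å too long. The path ends with B8-C3 measuring 1.62 Å at the product end of the path.

Next I ask how far the bonds have come. By bond order is meant the Wiberg bond order in the IAO basis, by charge the IAO charge, at B3LYP-D3(BJ)/def2-SVP. The two boron bonds carry a bond order of 0.52 for B8-C3 at the transition state and a bond order of 0.51 for B8-C6. Around the ring I read a bond order of 1.27 for C6-C4 and a bond order of 1.46 for C1-C7. The remaining pair shows a bond order of 1.29 for C3-C1 and a bond order of 1.41 for C7-C4.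

Now the charges. On boron I read a charge of 0.35 e on B8 at the reactant end of the path and a charge of 0.29 e on B8 at the transition state. The old bonding partner has a charge of -0.24 e on C6 at the reactant end of the path and a charge of -0.19 e on C6 at the transition state. The new one has a charge of -0.12 e on C3 at the reactant end of the path and a charge of -0.18 e on C3 at the transition state.

Back to the bond orders. B8-C3 has covered 58% of the way to its product bond order. B8-C6 has covered 49% of the way to its product bond order. The two forming and breaking bonds have made 54% of their change in bond order on average. The calculation also assigns a synchronicity of 0.92 at the transition state. B8-C3 at the transition state, 1.81 Å, and B8-C6, 1.80 Å, are about the same. The blind forecast that the transition state would be central holds: the transition state is central.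

That leaves the energy. Unless something else is named, an energy here is an electronic energy at ωB97X-D/def2-TZVP on geometries from B3LYP-D3(BJ)/def2-SVP in the gas phase and a barrier is counted from the minimum at the reactant end of the path. The step as a whole carries a reaction energy that comes to 1.9 kcal/mol in electronic energy between the minima at the two ends of the path at ωB97X-D/def2-TZVP//B3LYP-D3(BJ)/def2-SVP in the gas phase.

Does the medium move the barrier? At B3LYP-D3(BJ)/def2-SVP, in electronic energy, the SMD (solvation model based on density) continuum model of acetonitrile in place of the gas phase moves the barrier, counted from the reactant at its lowest located minimum, by 0.0 kcal/mol: the two values count as about the same. At B3LYP-D3(BJ)/def2-SVP, in electronic energy, the SMD (solvation model based on density) continuum model of toluene in place of the gas phase moves the barrier, counted from the reactant at its lowest located minimum, by 0.1 kcal/mol: the two values count as about the same.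

Now the height itself. On the geometries optimised at B3LYP-D3(BJ)/def2-SVP, the saddle point's and those of the minima on both sides, the barrier in electronic energy above the minimum at the reactant end of the path in the gas phase comes to 7.6 kcal/mol at B3LYP-D3(BJ)/def2-SVP, 5.1 kcal/mol at M06-2X/def2-TZVP, 4.2 kcal/mol at PBE0-D3(BJ)/def2-SVP, 3.9 kcal/mol at PBE0-D3(BJ)/def2-TZVP and 6.6 kcal/mol at ωB97X-D/def2-TZVP. The blind forecast of 13.0 kcal/mol for the barrier in electronic energy above the minimum at the reactant end of the path at ωB97X-D/def2-TZVP//B3LYP-D3(BJ)/def2-SVP in the gas phase turned out 6.4 kcal/mol too high.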